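How high is the barrier when an amide turns about its carbon-nitrogen axis? Behind both geometries and energies stands OrbMol v2 (a neural network potential). Case A is drawn as `c1cc(OCC)ccc1OC[C@@H:2]1[N:4]([CH2:7]Cc2cc(ccc12)OC(C)C)[C:6](=[O:3])[c:5]1[cH:1]cccc1F`. Here N4 closes a six-membered ring fused to a benzene ring, with C2 and C7 as its ring neighbours; C2 carries an ether-linked aryl arm, C7 is a methylene, and the carbonyl carbon C6 holds a benzene ring through C5, with fluorine beside that junction. Case B is drawn as `C(c1ccccc1)CCC(=O)C1[C@@H:8]([CH2:14]CC=1)[C:10](=[O:12])[N:9]1[CH2:11]CC[C@H:13]1C#N`. Here N9 closes a five-membered ring with C11 and C13 as its neighbours; C13 carries a cyano group, C11 is a methylene, and the carbonyl carbon C10 holds C8, a member of a five-membered carbon ring with a double bond, and that ring bears a ketone chain ending in a phenyl group. In each the step is a rotation around the bond from carbon to nitrogen in a tertiary amide. The two axes share their frame: a carbonyl carbon with its oxygen, a ring nitrogen, and on that nitrogen a methylene on one hand and a substituted ring carbon on the other. They part at the far substituent of the carbonyl carbon, an aromatic ring in case A and a tetrahedral ring carbon in case B, and at the ring around the nitrogen, six-membered against five-membered. Gas-phase electronic energy is meant, measured from the first minimum. The profiles contain a saddle point 20.2 kcal/mol above the start for case A and a barrier of 15.0 kcal/mol for case B. A single starting conformer stands behind each barrier. Before the turn C7 of case A stands on the side of O3, and after the turn C2 does. The dihedral angle O3-C6-N4-C7 of case A is about 5° before the turn, 71° at the transition state and about 165° after the turn. The torsion O3-C6-N4-C2 of case A moves from about -175° through -62° at the saddle point to about 0°. At the saddle point both groups on N4 of case A lean toward O3, one on each face of the carbonyl plane. C6-N4 of case A moves from 1.36 Å through 1.42 Å at the transition state to 1.36 Å. Before the turn the angle sum at N4 of case A is 360°, at the transition state about 340°, after the turn 359°. The group joined through C6-C5 of case A turns as well: the twist about C6-C5 (zero when flat) of case A is about 60° before the turn, about 35° at the saddle point and about 50° after the turn. End minus start of case A comes to 0.8 kcal/mol, and the two count as level. OrbMol v2 mimics ωB97M-V/def2-TZVPD. The second profile passes through the same three points. C11 and C13 of case B trade places: C11 is on the side of O12 before the turn, C13 after the turn. The dihedral angle O12-C10-N9-C11 of case B moves from about 5° through 69° in the transition state to about 175°. Before the turn the torsion O12-C10-N9-C13 of case B is about -170°, at the transition state -55°, after the turn about 0°. At the saddle point both groups on N9 of case B lean toward O12, one on each face of the carbonyl plane. C10-N9 of case B goes from 1.37 Å before the turn to 1.44 Å in the transition state and to 1.36 Å after the turn. The angle sum at N9 of case B reads about 335° in the transition state, against 360° before the turn and 360° after the turn. The group joined through C10-C8 of case B turns as well: the torsion N9-C10-C8-C14 of case B goes from about 75° before the turn to 33° at the transition state and to about -10° after the turn. A single way over the top was located in each molecule, and others may exist. Counted from the start, the final form of case B is 7.6 kcal/mol higher, leaving a return barrier of case B of 7.4 kcal/mol. Case A has the higher barrier, 5.2 kcal/mol above that of case B. Beyond the axes, the two frames carry unlike arms: an ether-linked aryl group near C2, a cyano group on C13. These are different molecules, so a gap in barrier need not come from the axis alone.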